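I start with what is drawn: `C[C:1]([O:3][C@@H:6](C1CCC1)[CH:5]=[CH2:7])=[CH2:4]`. C1 bears a methyl group, the oxygen O3 and the methylene end C4. O3 is joined to C6. C6 bears a cyclobutyl ring and the vinyl group made of C5 and C7. The product is `C[C:1](=[O:3])[CH2:4][CH2:7]/[CH:5]=[CH:6]\C1CCC1`. I go through the bonds. C4-C7 forms. O3-C6 breaks. C1-O3 rises to a double bond, and C6-C5 rises to a double bond. C4-C1 drops to a single bond, and C5-C7 drops to a single bond. At the transition state the reacting atoms form a ring of six atoms, a chair.

Now the forecast, made from the structures alone. The forecaster reasoned that the methyl group on C1 would steady the developing carbonyl group and take something off the barrier. It reasoned that the substitution at C6 would weaken the breaking carbon-oxygen bond and help as well. The forecaster inferred from the cis alkene of the product that the cyclobutyl group would have to sit axially in the chair, and it expected this to add a penalty. For the reaction energy, the forecaster argued that trading an enol ether for a ketone should release energy. It thought that the cis alkene would temper that release slightly.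

I need a convention: unless something else is named, an energy here is an electronic energy at ωB97M-V/def2-TZVP on geometries from B3LYP-D3(BJ)/def2-SVP in the gas phase, and a barrier is counted from the reactant at its lowest located minimum. The climb comes out as a barrier in electronic energy above the reactant at its lowest located minimum at ωB97M-V/def2-TZVP//B3LYP-D3(BJ)/def2-SVP in the gas phase that comes to 33.1 kcal/mol. On the height: the blind forecast of 30.0 kcal/mol for the barrier in electronic energy above the reactant at its lowest located minimum at ωB97M-V/def2-TZVP//B3LYP-D3(BJ)/def2-SVP in the gas phase was 3.1 kcal/mol too low. For the product side I find a -19.4 kcal/mol reaction energy in electronic energy between the separate, relaxed molecules of the two sides at ωB97M-V/def2-TZVP//B3LYP-D3(BJ)/def2-SVP in the gas phase. The blind forecast of -18.0 kcal/mol for the reaction energy in electronic energy between the separate, relaxed molecules of the two sides at ωB97M-V/def2-TZVP//B3LYP-D3(BJ)/def2-SVP in the gas phase was 1.4 kcal/mol too high, which counts as a hit.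

One saddle point, several levels. I keep the geometries: with the saddle point and the minima on both sides kept as optimised at B3LYP-D3(BJ)/def2-SVP, the barrier in electronic energy above the reactant at its lowest located minimum in the gas phase comes to 26.8 kcal/mol at B3LYP-D3(BJ)/def2-SVP, 28.8 kcal/mol at PBE0-D3(BJ)/def2-TZVP, 31.8 kcal/mol at ωB97X-D/6-311+G(d,p) and 33.1 kcal/mol at ωB97M-V/def2-TZVP. I note the shifts against the geometry's own level. In electronic energy in the gas phase, the change from B3LYP-D3(BJ)/def2-SVP to PBE0-D3(BJ)/def2-TZVP//B3LYP-D3(BJ)/def2-SVP raises the barrier, counted from the reactant at its lowest located minimum, by 2.0 kcal/mol. In electronic energy in the gas phase, the change from B3LYP-D3(BJ)/def2-SVP to ωB97X-D/6-311+G(d,p)//B3LYP-D3(BJ)/def2-SVP raises the barrier, counted from the reactant at its lowest located minimum, by 5.0 kcal/mol.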